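Start with what sits where in the drawing: `CO[c:9]1nc[cH:6][n:4][n:1]1.CC(C)C[C:7]#[CH:8]>>CO[c:9]1nc[cH:6][c:7](CC(C)C)[cH:8]1.[N:4]#[N:1]`. The partner on the left is a six-membered ring holding three nitrogens, and the partner beside it is a terminal alkyne. The ring carries a methoxy group on C9, and C9 is bonded to N1. Across the ring, C6 carries a hydrogen and is bonded to N4. N1 and N4 are bonded to each other. The alkyne has two different ends: C7 carries the isobutyl group and C8 carries a hydrogen. The drawing pairs C8 with the methoxy-bearing C9, and C7 with C6. Two bonds form, C9-C8 and C6-C7, and two break, C9-N1 and N4-C6. N1 and N4 leave as dinitrogen. The product is a six-membered ring with one nitrogen, bearing the methoxy group and the isobutyl group.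

Anyone planning this step has simple questions. How high is the climb to the saddle point? And what does "the barrier" mean, when one saddle point can be quoted in several kinds of energy and from two starting points? Which figure belongs in my notebook?

The step drawn here, read from left to right, is a Diels-Alder reaction of a triazine or pyridazine with an alkyne in which dinitrogen leaves in the same kinetic step. From the saddle point the path followed at this level leads down to the aromatic ring and dinitrogen and passes the bicyclic adduct's geometry without stopping at a minimum.

To fix the terms, here the level is ωB97M-V/def2-TZVP//B3LYP-D3(BJ)/def2-SVP in the gas phase, energies are told in electronic energy and a barrier is measured from the separated molecules, save where something else is named. The calculation finds a barrier that comes to 26.3 kcal/mol above the separated molecules, in electronic energy at ωB97M-V/def2-TZVP//B3LYP-D3(BJ)/def2-SVP in the gas phase. From here I go one correction at a time.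

The vibrations come in next, and the zero-point correction gives a barrier that comes to 26.8 kcal/mol above the separated molecules, in electronic energy with zero-point energy at ωB97M-V/def2-TZVP//B3LYP-D3(BJ)/def2-SVP in the gas phase. The enthalpy of activation is the heat that has to be put into the starting molecules at constant pressure to bring them to the saddle point. For this saddle point the computed value is a barrier that comes to 26.3 kcal/mol above the separated molecules, in enthalpy at ωB97M-V/def2-TZVP//B3LYP-D3(BJ)/def2-SVP in the gas phase.

Free energy is next on my list. The harmonic treatment yields a barrier that comes to 39.8 kcal/mol above the separated molecules, in free energy (harmonic, 1 atm) at ωB97M-V/def2-TZVP//B3LYP-D3(BJ)/def2-SVP in the gas phase. Changing how the low modes are treated gives a barrier that comes to 40.6 kcal/mol above the separated molecules, in free energy (low modes after Grimme, 1 atm) at ωB97M-V/def2-TZVP//B3LYP-D3(BJ)/def2-SVP in the gas phase. Then the standard state changes, for each treatment in turn. The harmonic figure becomes a barrier that comes to 37.9 kcal/mol above the separated molecules, in free energy (harmonic, 1 M) at ωB97M-V/def2-TZVP//B3LYP-D3(BJ)/def2-SVP in the gas phase. The low-mode figure becomes a barrier that comes to 38.8 kcal/mol above the separated molecules, in free energy (low modes after Grimme, 1 M) at ωB97M-V/def2-TZVP//B3LYP-D3(BJ)/def2-SVP in the gas phase.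

All of these count from the separated molecules. There is a second place to start the count. Starting there, the calculation arrives at a barrier that comes to 30.1 kcal/mol above the complex of the two partners, in electronic energy at ωB97M-V/def2-TZVP//B3LYP-D3(BJ)/def2-SVP in the gas phase. The same switch of zero leads to a barrier that comes to 32.2 kcal/mol above the complex of the two partners, in free energy (low modes after Grimme, 1 M) at ωB97M-V/def2-TZVP//B3LYP-D3(BJ)/def2-SVP in the gas phase. How far apart do the two zeros lie? Counted from the complex of the two partners the barrier in electronic energy at B3LYP-D3(BJ)/def2-SVP in the gas phase is 5.1 kcal/mol higher than counted from the separated molecules. One caution: in a basis of this size each partner borrows the other's basis functions once the two are close, which lowers the complex and the transition state by a few kcal/mol against the separated molecules (basis-set superposition).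

Now for where the step leads. The step ends with a reaction energy of -98.1 kcal/mol between the minima at the two ends of the path, in electronic energy at ωB97M-V/def2-TZVP//B3LYP-D3(BJ)/def2-SVP in the gas phase. The path also shows a reaction energy of -95.9 kcal/mol between the minima at the two ends of the path, in electronic energy at B3LYP-D3(BJ)/def2-SVP in the gas phase.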